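Look at the two reactants as drawn, `C[CH:9]=[CH2:8]` and `C[C:2]1([CH3:5])C[CH2:7]1`. In propene, C8 is the terminal methylene carbon and C9 the inner carbon, which carries a methyl group. In the other reactant C2 is a ring carbon of a three-membered ring and bears two methyl groups; C5 is the carbon of one of them and H5 one of its hydrogens. C7 is a ring methylene bonded to C2.

Which bonds have to change to give `C[CH:9]([CH3:8])[CH2:7]C[C:2](C)=[CH2:5]`? H5-C8 forms and C7-C9 forms. C5-H5 breaks and the ring bond C2-C7 breaks. C2-C5 rises to a double bond, and C9-C8 drops to a single bond. At the saddle point the reacting atoms form a ring of six atoms.

What would you expect from the drawing alone? The forecaster reasoned that neither partner carries an activating group, only alkyl groups. It reasoned that opening a ring sigma bond should cost more than using a pi bond, because the overlap should be poorer. The forecaster thought that joining C7 to the more substituted C9 would add a further penalty, so it expected a high barrier. The forecaster pictured the hydrogen roughly in the middle between its two carbons. It expected carbon-carbon formation at the secondary carbon to be the less developed, so the hydrogen transfer should be further along than C7-C9.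

The energies are electronic energies at B3LYP-D3/TZVP in the gas phase, each side as the set optimised it, each molecule on its own: the energies and the saddle point come from the RGD1 data set, which assigned the saddle point to this reaction with a trained classifier and reports no path followed from it at a DFT level. Ours are the bond orders (Wiberg, IAO basis) and the IAO charges, at B3LYP-D3(BJ)/def2-SVP on the set's geometries.

How long are the four bonds at the saddle point? The optimised structure has lengths of 1.33 Å for H5-C8 and 2.38 Å for C7-C9 and 1.42 Å for C5-H5 and 2.02 Å for C2-C7 at the transition state. For the new carbon-carbon contact, the forecast of 2.20 Å for C7-C9 was 0.18 Å too short. The forecast of 1.36 Å for C5-H5 was 0.06 Å too short, which counts as a hit.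

How far has each bond come? On the shares of change: H5-C8 stands at 52% of its change in bond order, C5-H5 stands at 57% of its change in bond order, and C2-C7 stands at 53% of its change in bond order. In the calculation, H5-C8, C5-H5 and C2-C7 are about equally far along at the transition state. The fourth bond has its own number: C7-C9 stands at 41% of its change in bond order at the transition state. As to these two bonds set side by side, the blind forecast that C5-H5 would be further along than C7-C9 at the transition state has the numbers leaning in its favour: they put C5-H5 ahead, though not by enough on every measure for a firm call. Where does that place the saddle point between the two sides? The four forming and breaking bonds have made 51% of their change in bond order on average at the transition state, and the transition state is central.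

Now, how high is it? The calculation finds a barrier of 63.6 kcal/mol above the separate reactants. On this height, the blind forecast of 60.0 kcal/mol for the barrier was 3.6 kcal/mol too low. How do the two sides compare? The computed result is a reaction energy of -29.6 kcal/mol. For the way back you then have a reverse barrier of 93.2 kcal/mol above the product.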